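`C[C:8](=[O:3])/[CH:1]=[CH:4]/O.[CH4:6]`

Let us begin with what you can read off the drawing. C8 carries a methyl group and is double-bonded to O3. C1 sits next to C8, and C4, at the other end of the carbon-carbon double bond, carries a hydroxy group. The second partner is methane, with C6 as its carbon and H6 as the hydrogen we are going to follow. Write the reaction out: `C[C:8](=[O:3])/[CH:1]=[CH:4]/O.[CH4:6]>>C/[C:8]([OH:3])=[CH:1]/[CH:4](O)[CH3:6]`.

What changes? C4-C6 forms, O3-H6 forms and C6-H6 breaks, so two bonds form and one breaks. C8-O3 drops to a single bond, C8-C1 rises to a double bond and C4-C1 drops to a single bond. Now count the atoms involved: H6, C6, C4, C1, C8 and O3. At the transition state the reacting atoms form a ring of six atoms.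

Before we open the calculation, how should this step go? The forecaster reasoned that methane would be a very poor partner. Its carbon-hydrogen bond should be strong and unpolarized, and its carbon should have no lone pair or pi system to give to C4. The hydroxy group on C4 would make that carbon less electrophilic, and that would add to the cost. The forecaster concluded that the barrier would lie beyond anything thermally accessible.

What about the sequence? The forecaster judged that cleaving C6-H6 would be the hardest event and that O3 would be the most basic site. The forecaster expected H6 to reach O3 before C4 and C6 came close enough to bond. And the position of the transition state? It should reach toward the enol product to pay for the cleavage, so the forecaster judged that it would be late. The forecaster expected a single saddle with no intermediate, so that the path would run in one stage.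

Now to the calculation. Energies are given in electronic energy at B3LYP-D3(BJ)/def2-SVP in the gas phase, unless something else is named, and a barrier is counted from the complex of the two partners. By bond order is meant the Wiberg bond order in the IAO basis, by charge the IAO charge.

Take a point on the climb, and keep your eye on three bonds: C4-C6, O3-H6 and C6-H6. 23% into the stretch of the path in which the bonds change, the electronic energy at B3LYP-D3(BJ)/def2-SVP in the gas phase stands at 26.7 kcal/mol above the complex of the two partners; C4-C6 is 2.42 Å long (bond order 0.05), O3-H6 is 1.63 Å long (0.10), C6-H6 is 1.09 Å long (0.84).

Where does the transition state lie? The transition state lies at 50% of the stretch of the path in which the bonds change. On its character, the blind forecast that the transition state would be late does not hold: judged by how far the bond changes have come, the transition state is central.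

How high does it stand? The calculation finds a barrier in electronic energy above the complex of the two partners at B3LYP-D3(BJ)/def2-SVP in the gas phase that comes to 49.7 kcal/mol. Beside it stands a barrier in electronic energy above the complex of the two partners at ωB97M-V/def2-TZVP//B3LYP-D3(BJ)/def2-SVP in the gas phase that comes to 53.0 kcal/mol. The blind forecast of 65.0 kcal/mol for the barrier in electronic energy above the complex of the two partners at B3LYP-D3(BJ)/def2-SVP in the gas phase was 15.3 kcal/mol too high.

Now take the bonds one by one: do they change together or one after the other? O3-H6 is half changed at 46% of the stretch of the path in which the bonds change, and C6-H6 is half changed at 46% of that stretch. C4-C6 is half changed at 57% of that stretch. Compare them at the saddle point itself. O3-H6 is further along than C4-C6 at the transition state, and at the transition state, C4-C6 is less advanced than C6-H6. The blind forecast that O3-H6 would change before C4-C6 along the path has the numbers leaning its way: they put O3-H6 ahead, though not by enough on every measure for a firm call. As for the shape of the path, the forecast that the path would run in one stage holds: along the path the bonds change in one stage.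

Go on past the saddle and look at the same three bonds once more: the new contact between the two carbons, the one from O3 to H6, and the old one from C6 to H6. 75% into the stretch of the path in which the bonds change, the electronic energy at B3LYP-D3(BJ)/def2-SVP in the gas phase stands at 40.9 kcal/mol above the complex of the two partners; C4-C6 is 2.09 Å long (bond order 0.70), O3-H6 is 1.00 Å long (0.73), C6-H6 is 1.74 Å long (0.11). The point at 75% of that stretch is not the path's end: its energy stands 45.7 kcal/mol above the minimum at the product end of the path. The calculation gives a -4.8 kcal/mol reaction energy in electronic energy between the minima at the two ends of the path at B3LYP-D3(BJ)/def2-SVP in the gas phase.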